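Look at the two structures with me. The forecaster pictured a shift of one carbon from its neighbour onto nitrogen, with the migrating carbon bridging the two in a small ring. That is where its reasoning began, and you can check the bookkeeping yourself.

What do the drawings show? The reactant is `C=[C:6](O)[C:7](C)(C)[N:2]=[O:9]`. Here C6 carries a hydroxy group and a terminal methylene group, C7 carries two methyl groups, and N2 is doubly bonded to O9. The product is `C=[C:6](O)[N+:2]([O-:9])=[C:7](C)C`. Between the two drawings C7-C6 breaks and C6-N2 forms. In the product N2 has a formal positive charge, O9 a formal negative one, N2-O9 drops to a single bond, and C7-N2 rises to a double bond. The three reacting atoms C6, C7 and N2 make a ring of three at the saddle point.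

Now the reasoning toward the guesses. The forecaster reasoned that the hydroxy and vinyl groups would let C6 feed electron density into the bridge. It reasoned that the nitroso nitrogen could take up that density, with O9 expected to become an oxide. The forecaster thought the two methyl groups would steady positive character on C7. The forecaster judged that a three-membered bridge without a cationic centre would nonetheless cost a good deal of energy. It expected the saddle point to be central. It also expected both partial bonds to be long, with the forming one expected to be a little the shorter.

What does the calculation give for the geometry? The saddle point shows lengths of 1.64 Å for C6-N2 and 1.86 Å for C7-C6 at the transition state. A word on terms before we go on: by bond order is meant the Wiberg bond order in the IAO basis, by charge the IAO charge, at B3LYP-D3(BJ)/def2-SVP on the data set's geometries. In the three-membered ring you find C6-N2 with a bond order of 0.62 at the transition state and C7-C6 with a bond order of 0.46. On how much of its change each shows: C6-N2 stands at 65% of its change in bond order, and C7-C6 stands at 50% of its change in bond order. The two other bonds that change appear as N2-O9 with a bond order of 1.40 and C7-N2 with a bond order of 1.15. Where does the charge sit? The calculation gives C6 with a charge of 0.28 e, C7 with a charge of 0.17 e and N2 with a charge of 0.10 e.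

How high is the climb? For that you need a convention: energies are given in electronic energy at B3LYP-D3/TZVP in the gas phase, unless something else is named, and a barrier is counted from the reactant as the data set optimised it on its own. The RGD1 data set gives the energies, at B3LYP-D3/TZVP; ours, on the set's geometries, are the bond orders and charges, at B3LYP-D3(BJ)/def2-SVP; the set assigned the saddle point to this reaction with a trained classifier, and it reports no path followed from it at a DFT level. With that fixed, the calculation gives a barrier of 43.4 kcal/mol in electronic energy at B3LYP-D3/TZVP in the gas phase (above the reactant as the data set optimised it on its own). For the two sides set against each other it gives a -2.5 kcal/mol reaction energy in electronic energy at B3LYP-D3/TZVP in the gas phase (between the molecules of the two sides, each as the data set optimised it on its own). For the way back it gives a 45.9 kcal/mol reverse barrier in electronic energy at B3LYP-D3/TZVP in the gas phase (above the product as the data set optimised it on its own).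

Now take the items one at a time. On the look of the saddle point: the blind forecast that the transition state would be central holds: the saddle point is central. On the new bond to nitrogen: the blind forecast of 1.95 Å for C6-N2 at the transition state was 0.31 Å too long. On the carbon-carbon bond: the forecast of 2.02 Å for C7-C6 was 0.16 Å too long. On the height of the climb: the blind forecast of 36.0 kcal/mol for the barrier in electronic energy at B3LYP-D3/TZVP in the gas phase (above the reactant as the data set optimised it on its own) was 7.4 kcal/mol too low.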